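Start with the drawings. The acetoxymethyl member is the ring alkene `CC(=O)OC[C:8]1=[CH:5]CCCC1`, and the isopropoxy member is `CC(C)O[C:8]1=[CH:5]CCCC1`. Both have the same six-membered carbon ring and the same C5-C8 double bond. The one group that differs sits on C8 itself. In the acetoxymethyl member C8 carries a methylene carbon, and that carbon carries the acetate oxygen. In the isopropoxy member C8 carries the ether oxygen directly. C5, next door, bears a hydrogen in both members.

The partner in both cases is `[N-:7]=[N+:4]=[O:9]`. The change as drawn for the acetoxymethyl member is `[N-:7]=[N+:4]=[O:9].CC(=O)OC[C:8]1=[CH:5]CCCC1>>CC(=O)OC[C@:8]12CCCC[C@H:5]1[O:9][N:4]=[N:7]2`. Two bonds form, O9-C5 and N7-C8, so a five-membered ring closes through O9, N4, N7, C8 and C5. C5-C8 drops to a single bond, and so does N4-O9.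

So the varied group stands on an atom that gets a new bond. What does swapping it do to the barrier? And what happens to each new bond at the saddle point?

Energies come up now. The setting, unless another is named: electronic energy, ωB97M-V/def2-TZVP//B3LYP-D3(BJ)/def2-SVP, the gas phase, with a barrier measured from the separated molecules. For this pair, going from the acetoxymethyl member to the isopropoxy member raises the barrier in electronic energy above the separated molecules at ωB97M-V/def2-TZVP//B3LYP-D3(BJ)/def2-SVP in the gas phase by 4.5 kcal/mol, from 29.2 kcal/mol to 33.7 kcal/mol.

On to the saddle points. The group stands on C8. The bond to ask about next is N7-C8. N7-C8 at the transition state of the isopropoxy member, 2.06 Å, is longer than that bond at the transition state of the acetoxymethyl member, 2.02 Å. Then comes the new bond at the neighbouring carbon, where O9-C5 at the transition state of the isopropoxy member, 2.05 Å, is shorter than that bond at the transition state of the acetoxymethyl member, 2.10 Å.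

Lengths are one view of the saddle point, and progress is another. Bond orders are Wiberg bond orders in the IAO basis, at B3LYP-D3(BJ)/def2-SVP. How far has each new bond come, as a share of its own change? The two members are about the same in the share of its change in bond order that O9-C5 has made and the share of its change in bond order that N7-C8 has made, all at the transition state. As for position along the path, the transition state is central in both members.

Where does the step end? Each product is the fused ring system with the group still on C8. The reaction energy in electronic energy between the separate, relaxed molecules of the two sides at ωB97M-V/def2-TZVP//B3LYP-D3(BJ)/def2-SVP in the gas phase for the acetoxymethyl member, -13.2 kcal/mol, is lower than that for the isopropoxy member, -11.2 kcal/mol.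

The level used for the geometries has its own pair of barriers: the barrier in electronic energy above the separated molecules at B3LYP-D3(BJ)/def2-SVP in the gas phase for the isopropoxy member, 27.8 kcal/mol, is higher than that for the acetoxymethyl member, 23.2 kcal/mol.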